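`N[N:7]([C:4](O)=[O:5])[CH3:9]`

C9-O5 has to be made and C9-N7 has to be broken in `N[N:7]([C:4](O)=[O:5])[CH3:9]>>N/[N:7]=[C:4](\O)[O:5][CH3:9]`. The class of this step gathers steps that start from one molecule, drawn from two public data sets and recomputed at one level, in each of which, as here, a carbon-oxygen bond forms, a carbon-nitrogen bond breaks, a carbon-nitrogen single bond becomes a double bond and a carbon-oxygen double bond becomes a single bond. Of a structure only the changing bonds, and which of them have an atom in common, decide on membership; 10 non-hydrogen atoms is the largest member's size.

What is the starting molecule? It is an open chain of six non-hydrogen atoms, a carbamic acid with two groups on its nitrogen, and it carries no formal charge. N7 bears an amino group and the methyl carbon C9, and its third bond runs to the carbonyl carbon C4. Beyond N7, C4 bears a hydroxyl group and the doubly bonded oxygen O5, which has no other neighbour.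

Which atoms take part in the step? There are four: C9, N7, C4 and O5. N7 and O5 are both neighbours of C4 in the reactant, one atom apart. At the saddle point these four reacting atoms form a ring of four atoms.

What is new in the product? O5 now bears the methyl group, which gives C4 a methoxy group. N7-C4 rises to a double bond, and C4-O5 drops to a single bond. N7 now bears the amino group and its double bond to C4, and the product is uncharged, as the reactant is.

One level throughout, B3LYP-D3(BJ)/def2-SVP, gas phase, geometries and harmonic frequencies included; in this class one molecule passes through the saddle point; each barrier is taken from the minimum at the reactant end of the path. The energy that vibrations keep at absolute zero, the zero-point energy, differs between starting point and saddle point: that difference is added to the electronic barrier. This step's barrier goes from 75.4 kcal/mol in electronic energy to 73.2 kcal/mol with zero-point energy: by -2.2 kcal/mol. 111 steps of the class are counted: their median correction is -2.5 kcal/mol, and four of five run from -2.8 kcal/mol to -1.6 kcal/mol; this step's correction lies inside that range. Taking 2.5 kcal/mol off the electronic barrier of each of these steps gave the one with zero-point energy to within 0.9 kcal/mol in at least four cases in five: the margin to keep. The rule's answer for this step is 72.9 kcal/mol, the calculated barrier 73.2 kcal/mol; they part by 0.3 kcal/mol: inside the margin.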